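Bonds to keep track of in `Fc1ccc(C[CH:4]=[O+:2][BH3-:6])cc1>>Fc1ccc(C[CH2:4][O:2][BH2:6])cc1`: H6-C4 forms and B6-H6 breaks. Besides those two, C4-O2 drops to a single bond, and B6-O2 is drawn as a single bond on both sides of the arrow.

The step drawn here, read from left to right, is a hydride shift from boron to carbon in the Lewis adduct of a borane and a carbonyl compound.

Left side first. The reactant is one molecule built as a single chain: boron B6, oxygen O2, carbon C4, then a methylene group, then a benzene ring. B6 carries three hydrogens, and H6 is one of them. Apart from those hydrogens, the only atom attached to B6 is O2. O2 stands between B6 and C4, joined to boron by a single bond and to carbon by a double bond. The drawing puts a formal plus charge on O2 and a formal minus charge on B6. C4 is the carbon of an aldehyde group: it carries one hydrogen, the double bond to O2 and the methylene group.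

The ring is six-membered and carries a fluorine atom para to the methylene group. That methylene group separates the ring from C4, so no ring atom is bonded to a reacting atom.

Now the right side. The product is again one chain, with its boron, oxygen and carbon atoms in the same order, and it is neutral as drawn, with both formal charges gone. The former H6 now stands on C4, which carries two hydrogens and has become a second methylene group, next to the one that was already there. B6 keeps two hydrogens and its bond to O2. Counting neighbours, B6 goes from four bonded atoms to three, C4 goes from three to four, and O2 has two on both sides. H6 therefore changes partner between two atoms that are both bonded to O2. The ring, the fluorine atom and the original methylene group are the same on both sides of the arrow.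

Energies are electronic, at B3LYP-D3(BJ)/def2-SVP in the gas phase, counted from the minimum at the reactant end of the path; how far a bond has come means the share made of its change in Wiberg bond order between the path's two ends. 15.5 kcal/mol is the barrier, -38.2 kcal/mol the reaction energy. The saddle point in numbers: H6-C4 2.11 Å (bond order 0.06) and B6-H6 1.24 Å (bond order 0.88). At the saddle point the two forming and breaking bonds have come 6% of their way on the mean; its class, 180 steps computed alike, has a median of 11%, with eight of ten from 4% to 14%: this step lies inside that span. Of these steps the half with a reaction energy of -37.6 kcal/mol or under has its saddle points at a median of 12%, the other half at 9%: 3 points apart, the more downhill half the further along, but step by step the tie is weak (a correlation of -0.23 between reaction energy and progress; short of -0.50): in this class the two halves do not part clearly; this step is of the more downhill half. Its class beside two others computed alike, in the order of their median reaction energies; each gives that median and the median of how far the bonds have come at the saddle points: this step's class, 180 steps: -37.6 kcal/mol, 11%; a 1,3-dipolar cycloaddition of a nitrone to an alkene, 399 steps: -20.2 kcal/mol, 39%; a retro-Diels-Alder loss of an alkene from a bicyclooctadiene to an arene, 114 steps: -5.2 kcal/mol, 51%. In this step's class the bonds have come within 7 points of the class's median in eight of ten or more of the steps: so much to allow for on a next step of the class.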